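In `C[O:9]/[CH:3]=[CH:6]\[N:1]=O` the methoxy oxygen O9 is bonded to C3 and the nitroso nitrogen N1 to C6, and the two groups stand on the same side of the double bond between C3 and C6. O9 carries a methyl group as its other substituent. N1 carries a doubly bonded oxygen. The products are `C[O:9][N:1]=O` and `[CH:6]#[CH:3]`. Reading one side against the other, O9-N1 forms, C6-N1 breaks and C3-O9 breaks, and the two carbons leave as a triply bonded pair. The atoms O9, C3, C6 and N1 make up the ring of four atoms in which all of this takes place.

From these structures alone a forecaster set out what should happen. The forecaster reasoned that a lone pair on O9 could reach the nitroso nitrogen across the short gap. It reasoned that the contact O9-N1 would therefore be made first while C6-N1 loosened, and that the strong bond C3-O9 would give way only afterwards. The forecaster pictured a single saddle point whose path would nevertheless run in two stages. The forecaster argued that two bonds to carbon would be given up for a weak bond between oxygen and nitrogen and a further bond in the alkyne, so that the step should cost energy overall. The forecaster inferred that such a cost would push the transition state late. The barrier was expected to be costly but still within reach for a four-centre process, given the strong bond broken and the ring geometry.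

Two conventions are needed to follow the path: unless something else is named, an energy here is an electronic energy at B3LYP-D3(BJ)/def2-SVP in the gas phase, and a barrier is counted from the minimum at the reactant end of the path, and by bond order is meant the Wiberg bond order in the IAO basis.

The place to begin is the distance between O9 and N1, set beside the two bonds to carbon. The calculation gives the following state of the ring: 25% into the stretch of the path in which the bonds change, the electronic energy at B3LYP-D3(BJ)/def2-SVP in the gas phase stands at 19.2 kcal/mol above the minimum at the reactant end of the path; O9-N1 is 2.45 Å long (bond order 0.02), C6-N1 is 1.48 Å long (0.98), C3-O9 is 1.37 Å long (1.02).

What to look at next is the same ring of atoms near the top of the profile, and the energy there. In the calculation, 75% into that stretch the energy stands at 77.8 kcal/mol; O9-N1 is 1.86 Å long (bond order 0.55), C6-N1 is 2.19 Å long (0.25), C3-O9 is 2.09 Å long (0.21).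

Where is the saddle point relative to these two positions? According to the calculation, the transition state lies at 72% of the stretch of the path in which the bonds change. On its position, the blind forecast that the transition state would be late holds: judged by how far the bond changes have come, the transition state is late.

Do the changes in the ring come in a sequence? Each has its own midpoint in the calculation: C6-N1 is half changed at 60% of the stretch of the path in which the bonds change, C3-O9 is half changed at 63% of that stretch, and O9-N1 is half changed at 73% of that stretch. At the saddle point itself the calculation finds that at the transition state, C3-O9 is further along than O9-N1, and that at the transition state, C3-O9 and C6-N1 are about equally far along. On the sequence, the blind forecast that O9-N1 would change before C3-O9 along the path has the numbers leaning against it: they put C3-O9 ahead, though not by enough on every measure for a firm call. On the shape of the path, the forecast that the path would run in two stages does not hold: the path runs in one stage.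

How high is the top? For the path just followed the calculation gives a barrier of 78.5 kcal/mol in electronic energy above the minimum at the reactant end of the path at B3LYP-D3(BJ)/def2-SVP in the gas phase. A single-point energy on the same geometries gives a barrier of 82.8 kcal/mol in electronic energy above the minimum at the reactant end of the path at ωB97M-V/def2-TZVP//B3LYP-D3(BJ)/def2-SVP in the gas phase. On the height, the blind forecast of 48.0 kcal/mol for the barrier in electronic energy above the minimum at the reactant end of the path at B3LYP-D3(BJ)/def2-SVP in the gas phase came out 30.5 kcal/mol too low.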